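Exam question: for the step `CC[C:9]1=[CH:3][CH2:2][S:1](=O)(=O)[C@H:8]1c1ccccc1>>CC/[C:9]([CH:3]=[CH2:2])=[CH:8]\c1ccccc1.O=[S:1]=O`, which bonds change, in what sequence, and how high is the barrier?

The ring of the reactant has five members. S1 carries two oxygens and is bonded to C2 and C8. C2 is a methylene carbon, and C8 bears a phenyl group and one hydrogen. C9 is joined to C8, bears an ethyl group and is drawn double-bonded to C3, which carries one hydrogen. On the product side, C2, C3, C9 and C8 stand as one open chain of four carbons, and S1 leaves with its two oxygens. C2-S1 and C8-S1 break. C2-C3 rises to a double bond, C9-C8 rises to a double bond, and C3-C9 drops to a single bond.

As drawn, from left to right, this step is a cheletropic loss of sulfur dioxide from a 3-sulfolene to a diene.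

From the structures one would expect the phenyl group on C8 to help the stretching of C8-S1, since a radical or partial charge developing on C8 should spread into the phenyl ring. The forecaster reasoned that C2 would gain no such help with only hydrogens on it. It reasoned that C8-S1 would change before C2-S1. The forecaster thought that both carbon-sulfur bonds would have to be well stretched before the pi electrons could take over, and that the phenyl group would lower that cost. The forecaster concluded that the transition state would sit in the middle of the path and that the whole motion would be one continuous stage.

Now to the calculation. What follows is electronic energy at B3LYP-D3(BJ)/def2-SVP in the gas phase wherever nothing else is named, with each barrier counted from the minimum at the reactant end of the path. Bond orders are Wiberg bond orders in the IAO basis and charges are IAO charges.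

Look first at C2-S1 and C8-S1 on the climb: at 25% of the stretch of the path in which the bonds change the electronic energy at B3LYP-D3(BJ)/def2-SVP in the gas phase is 11.6 kcal/mol above the minimum at the reactant end of the path, with C2-S1 at 2.03 Å (bond order 0.60), C8-S1 at 2.06 Å (0.55).

Where does the transition state lie? The transition state comes at 47% of the stretch of the path in which the bonds change. The blind forecast that the transition state would be central holds: judged by how far the bond changes have come, the transition state is central.

How high is the saddle? The calculation gives a 17.3 kcal/mol barrier in electronic energy above the minimum at the reactant end of the path at B3LYP-D3(BJ)/def2-SVP in the gas phase. Beside it stands a 30.6 kcal/mol barrier in electronic energy above the minimum at the reactant end of the path at ωB97M-V/def2-TZVP//B3LYP-D3(BJ)/def2-SVP in the gas phase. As to the height, the blind forecast of 31.0 kcal/mol for the barrier in electronic energy above the minimum at the reactant end of the path at B3LYP-D3(BJ)/def2-SVP in the gas phase lies 13.7 kcal/mol over the calculated value.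

Do C2-S1 and C8-S1 change together or one after the other? The blind forecast that C8-S1 would change before C2-S1 along the path does not hold: along the path C2-S1 and C8-S1 change together. Bond by bond, C2-S1 reaches half of its change at 44% of the stretch of the path in which the bonds change, and C8-S1 reaches half of its change at 45% of that stretch. C2-S1 and C8-S1 are about equally far along at the transition state.

What of the shape of the whole path? The blind forecast that the path would run in one stage holds: the path runs in one stage.

Now C2-S1 and C8-S1 again: at 99% of the stretch of the path in which the bonds change the electronic energy at B3LYP-D3(BJ)/def2-SVP in the gas phase is 5.3 kcal/mol above the minimum at the reactant end of the path, with C2-S1 at 2.96 Å (bond order 0.04), C8-S1 at 2.72 Å (0.08).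

The point at 99% of that stretch is not the path's end: its energy stands 6.4 kcal/mol above the minimum at the product end of the path. The step has a reaction energy of -1.1 kcal/mol in electronic energy between the minima at the two ends of the path at B3LYP-D3(BJ)/def2-SVP in the gas phase. B3LYP-D3(BJ)/def2-SVP puts this step's reaction energy too low: on the same geometries ωB97M-V/def2-TZVP gives +12.3 kcal/mol. In electronic energy the step is therefore uphill, not downhill.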